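Look at `O=C1CC/[N+:7](=[CH:6]/c2ccccc2)[N-:5]1.[CH2:8]=[O:1]>>O=C1CC[N:7]2[C@H:6](c3ccccc3)[O:1][CH2:8][N:5]12` and start with the bonds, class: which ones have to be made? Two bonds form, C6-O1 and N5-C8. And on the breaking side? C6-N7 drops to a single bond, and O1-C8 drops to a single bond.

Now read the structures. The left-hand molecule holds a five-membered ring. In that ring you find a carbonyl carbon, two methylene carbons and the two nitrogens. N7 carries the positive formal charge and a double bond to C6, and C6 bears the phenyl group. N5 carries the negative formal charge and sits next to the carbonyl carbon. The partner brings just C8 and O1. Follow the new bonds on your drawing: C8 and O1 end up as a bridge between N5 and C6, and a new ring closes onto the old one.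

As drawn, from left to right, this step is a 1,3-dipolar cycloaddition of an azomethine imine to a carbonyl group.

The saddle point and the minima on both sides were optimised at B3LYP-D3(BJ)/def2-SVP, and you will meet every other level today as a single point on those geometries. Two questions are open. How high is the barrier, and how far does that number differ from one level to the next?

For the numbers ahead, here the level is B3LYP-D3(BJ)/def2-SVP in the gas phase, energies are told in electronic energy and a barrier is measured from the separated molecules, save where something else is named. The calculation arrives at a 3.6 kcal/mol barrier above the separated molecules, in electronic energy at B3LYP-D3(BJ)/def2-SVP in the gas phase. For the step as a whole, you can set beside it a reaction energy that comes to -23.6 kcal/mol between the separate, relaxed molecules of the two sides, in electronic energy at B3LYP-D3(BJ)/def2-SVP in the gas phase.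

What happens with the dispersion term taken off? That brings you to B3LYP/def2-SVP. Here the saddle point stands at a 10.3 kcal/mol barrier above the separated molecules, in electronic energy at B3LYP/def2-SVP//B3LYP-D3(BJ)/def2-SVP in the gas phase. The two sides of the reaction are separated by a reaction energy that comes to -17.9 kcal/mol between the separate, relaxed molecules of the two sides, in electronic energy at B3LYP/def2-SVP//B3LYP-D3(BJ)/def2-SVP in the gas phase. Put the two barriers side by side: at B3LYP-D3(BJ)/def2-SVP, in electronic energy, the D3(BJ) dispersion term lowers the barrier, counted from the separated molecules, by 6.7 kcal/mol.

Now keep the dispersion term and swap the basis set. What does B3LYP-D3(BJ)/6-31G(d) say? You get a 3.5 kcal/mol barrier above the separated molecules, in electronic energy at B3LYP-D3(BJ)/6-31G(d)//B3LYP-D3(BJ)/def2-SVP in the gas phase. For the overall step, this single point has a reaction energy that comes to -23.8 kcal/mol between the separate, relaxed molecules of the two sides, in electronic energy at B3LYP-D3(BJ)/6-31G(d)//B3LYP-D3(BJ)/def2-SVP in the gas phase. Write the shift next to it: going from B3LYP-D3(BJ)/def2-SVP to B3LYP-D3(BJ)/6-31G(d)//B3LYP-D3(BJ)/def2-SVP, in electronic energy in the gas phase, moves the barrier, counted from the separated molecules, by 0.1 kcal/mol: the two values count as about the same.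

One name remains on your list, M06-2X/def2-TZVP, with another functional and another basis set at once. The saddle point comes out at a 5.7 kcal/mol barrier above the separated molecules, in electronic energy at M06-2X/def2-TZVP//B3LYP-D3(BJ)/def2-SVP in the gas phase. For the overall step, you find a reaction energy that comes to -29.0 kcal/mol between the separate, relaxed molecules of the two sides, in electronic energy at M06-2X/def2-TZVP//B3LYP-D3(BJ)/def2-SVP in the gas phase. And the shift for this last single point? Going from B3LYP-D3(BJ)/def2-SVP to M06-2X/def2-TZVP//B3LYP-D3(BJ)/def2-SVP, in electronic energy in the gas phase, raises the barrier, counted from the separated molecules, by 2.1 kcal/mol.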